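Which bonds have to be made and broken in `CC[C:8]([C-:7](S(C)(=O)=O)[N+:4](C)=[CH2:1])=[O:6]>>CC[C:8]1=[C:7](S(C)(=O)=O)[N:4](C)[CH2:1][O:6]1`?

The step drawn here, read from left to right, is a ring closure of an acyl azomethine ylide to a 4-oxazoline. One bond has to be made, C1-O6, and none is drawn as breaking. The reactant is an open chain. N4 carries the formal positive charge and bears a methyl group, a single bond to C7 and a double bond to the methylene end C1. C7 carries the formal negative charge and bears the methylsulfonyl group and the acyl carbon C8. C8 bears an ethyl group and a double bond to O6. The atoms C1, N4, C7, C8 and O6 form a chain with the methylene carbon at one end and the acyl oxygen at the other. C1-O6 closes that chain. N4-C1 drops to a single bond, C8-O6 drops to a single bond, and C7-C8 rises to a double bond. The new five-membered ring holds O6, C1, N4, C7 and C8, and the product carries no formal charge.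

Counted from the reactant at its lowest located minimum: electronic energies, gas phase, geometries from B3LYP-D3(BJ)/def2-SVP throughout. 2.0 kcal/mol at B3LYP-D3(BJ)/def2-SVP, 1.9 kcal/mol at B3LYP-D3(BJ)/def2-TZVP: this step's barrier moves by -0.1 kcal/mol between the two. Over 55 steps of the class, computed alike, that change has a median of -0.4 kcal/mol; its middle eight tenths run from -1.2 kcal/mol to +0.2 kcal/mol: this step lies inside that span. The class's median move is small, -0.4 kcal/mol, so it is the allowance that counts; the B3LYP-D3(BJ)/def2-TZVP barrier of a next step computed alike is estimated from its B3LYP-D3(BJ)/def2-SVP barrier by adding the class's median, and 0.8 kcal/mol is the allowance: for eight of ten or more of the counted steps the allowance was enough. Taken as it is, this step's barrier at B3LYP-D3(BJ)/def2-SVP misses the one at B3LYP-D3(BJ)/def2-TZVP by 0.1 kcal/mol; the sum with the median is 1.6 kcal/mol, 0.3 kcal/mol the distance left: within the allowance; for this one step adding the median widens the miss. This step is one of the 55 steps counted.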